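`C[Si](C)(C)[C:7](=[CH:1]/[CH3:6])/[CH:8]=[CH:2]/F`

A: Start with the groups. A fluorine sits on C2, a trimethylsilyl group sits on C7, and C6 is a methyl carbon on C1 that carries H6. Here is the drawing: `C[Si](C)(C)[C:7](=[CH:1]/[CH3:6])/[CH:8]=[CH:2]/F>>C[Si](C)(C)/[C:7]([CH:1]=[CH2:6])=[CH:8]/[CH2:2]F`.

B: Which bonds have to change?

A: H6 leaves C6 for C2, so the H6-C6 bond breaks and the H6-C2 bond forms. C6-C1 and C7-C8 rise to double bonds, while C1-C7 and C8-C2 drop to single bonds.

B: What class of step is that?

A: The step drawn here, read from left to right, is a [1,5]-sigmatropic hydrogen shift.

B: What would one expect for the climb?

A: The forecaster reasoned that the chain must adopt an s-cis form to bring C6 and C2 within reach of H6. It assumed that the reactant would rest in the extended s-trans form, and that part of the barrier would pay for the twist. The silyl group should slightly disfavour the compact cyclic transition state. The fluorine should make C2 a slightly better acceptor for the moving hydrogen, and that should lower the barrier a little.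

B: And the product?

A: The forecaster reasoned that trading a vinylic fluorine for an allylic one would cost energy. It thought that turning the internal alkene into a terminal vinyl group would cost some substitution stabilization. The more substituted central double bond was thought to give part of that back. The product should therefore lie mildly above the reactant.

B: Now the calculation. On what terms do we count?

A: The setting, unless another is named: electronic energy, ωB97M-V/def2-TZVP//B3LYP-D3(BJ)/def2-SVP, the gas phase, with a barrier measured from the reactant at its lowest located minimum. The hydrogen shift faces a barrier that comes to 37.4 kcal/mol in electronic energy above the reactant at its lowest located minimum at ωB97M-V/def2-TZVP//B3LYP-D3(BJ)/def2-SVP in the gas phase. The blind forecast of 37.0 kcal/mol for the barrier in electronic energy above the reactant at its lowest located minimum at ωB97M-V/def2-TZVP//B3LYP-D3(BJ)/def2-SVP in the gas phase lies 0.4 kcal/mol under the calculated value and counts as a hit.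

B: Is there a second starting point?

A: There is one, with a barrier that comes to 37.3 kcal/mol in electronic energy above the minimum at the reactant end of the path at ωB97M-V/def2-TZVP//B3LYP-D3(BJ)/def2-SVP in the gas phase.

B: What happens on the same structures at other levels?

A: Keeping the structures of the saddle point and of the minima on both sides as B3LYP-D3(BJ)/def2-SVP gave them, the barrier in electronic energy above the reactant at its lowest located minimum in the gas phase is 33.8 kcal/mol at B3LYP-D3(BJ)/def2-SVP, 35.9 kcal/mol at B3LYP/6-31G(d), 37.0 kcal/mol at M06-2X/6-311+G(d,p), 38.2 kcal/mol at M06-2X/6-31G(d) and 37.4 kcal/mol at ωB97M-V/def2-TZVP.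

B: Take the shifts one at a time.

A: Set against B3LYP-D3(BJ)/def2-SVP, B3LYP/6-31G(d)//B3LYP-D3(BJ)/def2-SVP raises the barrier, counted from the reactant at its lowest located minimum, by 2.1 kcal/mol; both barriers are in electronic energy in the gas phase. Next in line, set against B3LYP-D3(BJ)/def2-SVP, M06-2X/6-311+G(d,p)//B3LYP-D3(BJ)/def2-SVP raises the barrier, counted from the reactant at its lowest located minimum, by 3.2 kcal/mol; both barriers are in electronic energy in the gas phase. The remaining case is this: set against B3LYP-D3(BJ)/def2-SVP, M06-2X/6-31G(d)//B3LYP-D3(BJ)/def2-SVP raises the barrier, counted from the reactant at its lowest located minimum, by 4.4 kcal/mol; both barriers are in electronic energy in the gas phase.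

B: What does a solvent continuum do?

A: At B3LYP-D3(BJ)/def2-SVP, in electronic energy, a conductor-like polarizable continuum model of toluene in place of the gas phase moves the barrier, counted from the reactant at its lowest located minimum, by 0.3 kcal/mol: the two values count as about the same. With the second model, at B3LYP-D3(BJ)/def2-SVP, in electronic energy, the SMD (solvation model based on density) continuum model of toluene in place of the gas phase moves the barrier, counted from the reactant at its lowest located minimum, by 0.5 kcal/mol: the two values count as about the same.

B: And the other solvent?

A: At B3LYP-D3(BJ)/def2-SVP, in electronic energy, a conductor-like polarizable continuum model of acetonitrile in place of the gas phase moves the barrier, counted from the reactant at its lowest located minimum, by 0.5 kcal/mol: the two values count as about the same. Turning to the second model again, at B3LYP-D3(BJ)/def2-SVP, in electronic energy, the SMD (solvation model based on density) continuum model of acetonitrile in place of the gas phase moves the barrier, counted from the reactant at its lowest located minimum, by 0.8 kcal/mol: the two values count as about the same.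

B: Where does the step lead?

A: The step has a reaction energy of 2.5 kcal/mol in electronic energy between the minima at the two ends of the path at ωB97M-V/def2-TZVP//B3LYP-D3(BJ)/def2-SVP in the gas phase. It also shows a reaction energy of 4.1 kcal/mol in electronic energy between the minima at the two ends of the path at B3LYP-D3(BJ)/def2-SVP in the gas phase. The path comes with a reaction energy of 2.6 kcal/mol in electronic energy between the reactant and the product, each at its lowest located minimum at ωB97M-V/def2-TZVP//B3LYP-D3(BJ)/def2-SVP in the gas phase. The blind forecast of 3.0 kcal/mol for the reaction energy in electronic energy between the reactant and the product, each at its lowest located minimum at ωB97M-V/def2-TZVP//B3LYP-D3(BJ)/def2-SVP in the gas phase lies 0.4 kcal/mol over the calculated value and counts as a hit.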